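`C[C:4](=[S:9])[O:6][c:2]1ccccc1-c1cc(F)cc(F)c1>>C[C:4]([S:9][c:2]1ccccc1-c1cc(F)cc(F)c1)=[O:6]`

`C[C:4](=[S:9])[O:6][c:2]1ccccc1Oc1ccccc1>>C[C:4]([S:9][c:2]1ccccc1Oc1ccccc1)=[O:6]`

The pair shown is made of two reactions of a single class: each time, from left to right as drawn, a 1,3 shift of an aryl group from oxygen to sulfur in O-aryl thiono compounds.

Both members share one reacting unit. On the left-hand side of each reaction, a benzene ring carries O6 at its carbon C2; O6 is also bonded to C4, and C4 bears a methyl group and a double bond to S9. On the right-hand side of each reaction, the same ring carbon C2 carries S9; S9 is bonded to C4, and C4 is double-bonded to O6. The C2-S9 bond is new on the right-hand side, and the C2-O6 bond is gone. C4-S9 drops to a single bond, and O6-C4 rises to a double bond. The one group that is changed is bonded to the ring carbon next to C2, and it has this place on both sides of each reaction: next to the carbon bearing O6 on the left-hand side, and next to the carbon bearing S9 on the right-hand side. In the 3,5-difluorophenyl member, that ring carbon is bonded directly to a second benzene ring, which carries two fluorine atoms. In the phenoxy member, it is bonded to a bridging oxygen atom, distinct from O6, and this oxygen is bonded to an unsubstituted phenyl ring. In neither member is the group bonded to C2, O6, C4 or S9.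

The same structures, optimised at B3LYP-D3(BJ)/def2-SVP, are used for both kinds of energy, and the harmonic frequencies come from that level; the four reaction energies are computed at B3LYP-D3(BJ)/def2-SVP for the gas phase; lower means more negative or less positive, and a lower member is named only where the two differ by more than 1.0 kcal/mol; either member's reaction energy is a difference between the reactant and the product, each at its lowest located minimum: right-hand side less left-hand side; zero-point correction means adding, for each molecule, the energy that its harmonic vibrations keep at absolute zero.

The reaction energies in electronic energy are -9.7 kcal/mol (the 3,5-difluorophenyl member) and -11.9 kcal/mol (the phenoxy member); the phenoxy member's reaction energy is the lower of the two, by 2.2 kcal/mol.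

The 3,5-difluorophenyl member's reaction energy in the zero-point-corrected energy amounts to -10.4 kcal/mol, the phenoxy member's to -12.6 kcal/mol: a difference of 2.2 kcal/mol, and the phenoxy member lies lower.

The phenoxy member's reaction energy less the 3,5-difluorophenyl member's equals the energy of an exchange on paper, in which the phenoxy member's reaction runs forwards and the 3,5-difluorophenyl member's backwards.

The step from electronic energy to the zero-point-corrected energy changes the reaction energy of the 3,5-difluorophenyl member by -0.7 kcal/mol and that of the phenoxy member by -0.7 kcal/mol; the difference is -2.2 kcal/mol both times: unchanged to the tenth.

From 145 reactions of this class 160 pairs were formed and counted: 0.1 kcal/mol is the median size of a difference's change, 0.6 kcal/mol that of a reaction energy's shift; in eight pairs out of ten the change is 0.1 kcal/mol or less; 60 pairs can be ranked in electronic energy, and in the zero-point-corrected energy the ranking is unchanged in 57, reversed in none and lost, as too close, in 3; this pair was itself counted for the class.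

For a pair of the class that was not counted, estimate the difference in the zero-point-corrected energy by the one in electronic energy; eight times out of ten the two lie within 0.1 kcal/mol; in 57 of the 60 ranked pairs the lower member stays the same; for a single reaction energy the median shift is 0.6 kcal/mol: at least twice a difference's 0.1 kcal/mol; the accuracy of the harmonic treatment is not what these counts test.

In this pair the difference is the same to the tenth at both settings, within the rule's 0.1 kcal/mol; in electronic energy as in the zero-point-corrected energy, the lower reaction energy belongs to the phenoxy member.

How often such an estimate holds was counted on some computed cases of the class; for further cases it may hold less often.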